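`CO[C:2](C)=[CH2:10].C[C:9](=[O:6])[O:3][OH:7]`

Which bonds change when this alkene meets this peracid, and how high is the barrier of that step?

The structures as drawn put a methoxy group and a methyl group on C2 and two hydrogens on C10, the two carbons of the double bond: `CO[C:2](C)=[CH2:10].C[C:9](=[O:6])[O:3][OH:7]>>CO[C@@:2]1(C)[CH2:10][O:7]1.C[C:9]([OH:6])=[O:3]`. As drawn, from left to right, this step is an epoxidation of an alkene by a peracid (the Prilezhaev reaction).

The alkene is `[CH2:10]=[C:2](C)OC`, an open chain with no ring. Its C2 bears no hydrogen, and its C10 is a methylene end. The peracid is `C[C:9](=[O:6])[O:3][OH:7]`, peracetic acid. C9 is its carbonyl carbon: it carries a methyl group, a double bond to O6 and a single bond to O3. O3 is joined to O7 by the peroxide bond, and O7 carries H7, the one hydrogen on oxygen in this molecule.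

Three bonds form and two break. C10-O7 is a new bond, and C2-O7 is a new bond, so one oxygen of the peracid ends up joined to both alkene carbons. O7-O3 breaks, which cuts that oxygen off from the rest of the peracid. O7-H7 breaks and H7-O6 forms, so the hydrogen ends up on the former carbonyl oxygen. Three further bonds change their order: C10-C2 drops to a single bond, C9-O6 drops to a single bond, and O3-C9 rises to a double bond.

What is new in `CO[C@@]1(C)CO1` is a three-membered ring, an epoxide, with the methoxy group and the methyl group on one ring carbon. The other product, `CC(=O)O`, is acetic acid.

Both barriers count from the separated molecules, at B3LYP-D3(BJ)/def2-SVP, with geometries and harmonic frequencies of that level, as ideal gases at 298.15 K and 1 atm each; in this class two molecules meet at the saddle point. The Gibbs free energy of activation is the electronic barrier plus the changes in zero-point energy and thermal enthalpy, plus the entropy term, which is minus the temperature times the change in entropy. A correction of +10.9 kcal/mol leads from 7.4 kcal/mol in electronic energy to 18.3 kcal/mol in free energy. Two molecules become one unit at the saddle point, so free motion turns into vibration: the entropy term alone comes to +10.8 kcal/mol. Over 177 counted reactions of the class: a median of +10.8 kcal/mol, +10.2 kcal/mol to +11.8 kcal/mol for four in five; here it lies inside that range. Adding 10.8 kcal/mol to the electronic barrier of each of these reactions gave the one in free energy to within 1.0 kcal/mol in at least four cases in five: the margin to keep. Here: 18.2 kcal/mol by the sum, 18.3 kcal/mol by the calculation: 0.1 kcal/mol apart, inside the margin.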